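The forecaster thought first of a shift of one carbon between the two ends of a three-atom unit. What do the drawn structures themselves say? The reactant is `C[C:3](=[C:9](C)C)[NH:7][C:6](=O)O` and the product is `[H]/[N:7]=[C:3](\C)[C:9](C)(C)[C:6](=O)O`. C6 is the carbon of the carboxyl group; in the reactant it sits on N7, in the product on C9. N7-C6 breaks and C6-C9 forms. C3-C9 drops to a single bond, and N7-C3 rises to a double bond. The four reacting atoms N7, C3, C9 and C6 make up a ring of four at the saddle point.

What would have to be known to guess the barrier? The forecaster reasoned that the lone pair on nitrogen was shared with the carbonyl group, and that this sharing would make the old bond costly to stretch. It reasoned further that a four-membered arrangement would give the bridging carbon poor overlap with both partners, so the climb should exceed that of ordinary additions or eliminations. The forecaster judged that the methyl groups would do nothing to ease the shift. It thought that the acid group would make the migrating carbon somewhat electrophilic, which should keep the shift from being prohibitively slow.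

And where would the saddle point lie between the two sides? The forecaster argued that an amide-type bond was traded for a carbon-carbon bond and an imine, so the energy change should be neither strongly positive nor strongly negative. The forecaster concluded that the transition state should therefore be central. It pictured the old bond as clearly stretched, and it expected the new bond to be somewhat longer than the old one.

Whose numbers come next, and of what kind?

The energies are electronic energies at B3LYP-D3/TZVP in the gas phase, each side as the set optimised it: the energies and the saddle point come from the RGD1 data set, which assigned the saddle point to this reaction with a trained classifier and reports no path followed from it at a DFT level. Ours are the bond orders (Wiberg, IAO basis) and the IAO charges, at B3LYP-D3(BJ)/def2-SVP on the set's geometries.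

How long are the two bonds at the saddle point? The calculation gives 2.02 Å for C6-C9 and 1.50 Å for N7-C6 at the transition state. What do the bond orders say there? The calculation finds a bond order of 0.42 for C6-C9 and a bond order of 0.84 for N7-C6. The two bonds of the three-atom unit show a bond order of 1.51 for N7-C3 and a bond order of 1.20 for C3-C9. On how far each has come: C6-C9 stands at 45% of its change in bond order, and N7-C6 stands at 28% of its change in bond order. C6-C9 is further along than N7-C6 at the transition state. On the average of the two: the two forming and breaking bonds have made 37% of their change in bond order on average at the transition state.

How high is the climb? The calculation gives a barrier of 58.6 kcal/mol above the reactant. Between the two sides it gives a 5.3 kcal/mol reaction energy. For the way back it gives a reverse barrier of 53.3 kcal/mol above the product.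

Now the verdicts, item by item. On the new bond: the blind forecast of 2.15 Å for C6-C9 at the transition state came out 0.13 Å too long, which counts as a hit. On the old bond: the forecast of 1.95 Å for N7-C6 came out 0.45 Å too long. On the place of the saddle point: the blind forecast that the transition state would be central does not hold: this is an early transition state. On the height: the blind forecast of 42.0 kcal/mol for the barrier came out 16.6 kcal/mol too low.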